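`C=[C:8]1[O:7][C:5](=O)[C@:2]1(C)CC#N>>C=[C:8]=[O:7].C[C:2](CC#N)=[C:5]=O`

`C=[C:8]1[O:7][C:5](=O)[C@:2]1(C)c1ccccn1>>C=[C:8]=[O:7].C[C:2](c1ccccn1)=[C:5]=O`

One class holds both reactions shown: taken from left to right as drawn, either one is a [2+2] cycloreversion of a 4-alkylidene beta-lactone to two ketenes.

The cyanomethyl member and the 2-pyridyl member share one frame: the left-hand side is a single molecule, a four-membered ring of C2, C5, O7 and C8, with a lactone carbonyl at C5 and an exocyclic methylene on C8, and the right-hand side is two molecules. One of these is plain ketene, identical in both reactions, made up of the methylene carbon, C8 and O7. The other is a substituted ketene built from C2, C5 and the carbonyl oxygen on C5. Two ring bonds are gone on the right: C2-C8 breaks and C5-O7 breaks, so the ring no longer exists. The right-hand side also has two double bonds that the left-hand side lacks: C2-C5 rises to a double bond, and O7-C8 rises to a double bond. One group changes from one reaction to the other. The cyanomethyl member carries a cyanomethyl group, and the 2-pyridyl member a 2-pyridyl ring joined through a ring carbon. On the left-hand side that group stands directly on C2, an atom whose bonds change; on the right-hand side it stands on C2 again, now the ketene carbon double-bonded to C5.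

One definition serves both members: right-hand side less left-hand side, taken between the separate, relaxed molecules of the two sides; two reaction energies within 1.0 kcal/mol of each other are too close to call; otherwise the more negative one is named as the lower; the same structures, optimised at B3LYP-D3(BJ)/def2-SVP, are used for both kinds of energy, and the harmonic frequencies come from that level; the level B3LYP-D3(BJ)/def2-SVP and the gas phase are common to the four reaction energies; in the free energies the temperature is 298.15 K and each molecule is an ideal gas at 1 atm; both reactions split one molecule into two; the entropy gained with the new free motion enters only the free energy, with a minus sign.

In electronic energy the cyanomethyl member shows a reaction energy of 30.7 kcal/mol, the 2-pyridyl member one of 24.7 kcal/mol; the 2-pyridyl member's reaction energy is the lower of the two, by 6.0 kcal/mol.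

For the reaction energy in free energy the calculation returns 13.2 kcal/mol for the cyanomethyl member and 7.8 kcal/mol for the 2-pyridyl member: a difference of 5.4 kcal/mol, and the 2-pyridyl member lies lower.

Run the 2-pyridyl member's reaction forwards and the cyanomethyl member's backwards, on paper: the energy of that exchange is the 2-pyridyl member's reaction energy less the cyanomethyl member's.

On going from electronic energy to free energy the reaction energy of the cyanomethyl member shifts by -17.5 kcal/mol, the one of the 2-pyridyl member by -16.9 kcal/mol; that takes the difference from -6.0 kcal/mol to -5.4 kcal/mol: a change of 0.6 kcal/mol.

Within the class (39 counted pairs from 40 reactions), by size, reaction energies shift by 17.1 kcal/mol in the median and differences change by 0.3 kcal/mol; eight in ten differences change by no more than 0.8 kcal/mol; a lower member can be named in electronic energy in 33 pairs: in free energy the same member is lower in 31, the other in none, and the call is too close in 2; this pair was itself counted.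

Given a further pair from this class, take the difference as it stands in electronic energy and use that value in free energy: eight pairs out of ten stay within 0.8 kcal/mol; in 31 of the 33 ranked pairs the lower member stays the same; single reaction energies are shifted at least twice as much, 17.1 kcal/mol against 0.3 kcal/mol in the median; agreement between the two settings is counted; the accuracy of the harmonic treatment is a separate matter.

For this pair the rule is off by 0.6 kcal/mol, a miss within the 0.8 kcal/mol that covers eight pairs in ten; the 2-pyridyl member stays the lower member, in electronic energy and in free energy.

How often such an estimate holds was counted on some computed cases of the class; for further cases it may hold less often.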